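Which bonds does the step `C[CH:4](C)[NH:7][CH2:3]O>>C[C-:4](C)/[NH+:7]=[CH:3]\O.[H][H]` make and break, and how far is its barrier corrected? H4-H3 has to be made, and C4-H4 and C3-H3 have to be broken. A hydrogen-hydrogen bond forms, two carbon-hydrogen bonds break and a carbon-nitrogen single bond becomes a double bond: this pattern the step shares with the other members of its class, steps that start from one molecule, all from two public data sets, all recomputed at one level. Membership goes by the changing bonds and by which of them share an atom, not by what else the molecule bears; the largest member has 7 non-hydrogen atoms.

The reactant `C[CH:4](C)[NH:7][CH2:3]O` is one neutral molecule, an open chain in which N7 links the carbons C4 and C3. C4 bears two methyl groups, H4 and N7. N7 bears a hydrogen of its own beside its bonds to C4 and C3. C3 bears a hydroxyl group, H3, one further hydrogen and N7. H4 and H3 stand on the two carbons flanking N7, one on each. The new H4-H3 bond makes the product dihydrogen, `[H][H]`, a molecule of its own. What is new in the other product, `C[C-:4](C)/[NH+:7]=[CH:3]\O`, is a pair of formal charges and a double bond: C4, now with its two methyl groups and N7, carries the negative charge; N7, with its hydrogen, carries the positive charge and is drawn double to C3; C3 now bears the hydroxyl group and one hydrogen.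

One level throughout, B3LYP-D3(BJ)/def2-SVP, gas phase, geometries and harmonic frequencies included; in this class one molecule passes through the saddle point; each barrier is taken from the minimum at the reactant end of the path. At absolute zero the vibrations still hold energy, the zero-point energy; its change up to the saddle point corrects the electronic barrier. A correction of -5.8 kcal/mol leads from this step's barrier of 68.1 kcal/mol in electronic energy to 62.3 kcal/mol with zero-point energy. In the 40 steps counted for this class the median correction is -6.0 kcal/mol, four in five from -6.4 kcal/mol to -5.3 kcal/mol; this step's correction lies inside that range. A margin of 0.7 kcal/mol around the electronic barrier less 6.0 kcal/mol took in at least four in five of these steps: keep it for a further step. Applied here the rule yields 62.1 kcal/mol, the calculation 62.3 kcal/mol; that leaves 0.2 kcal/mol, which is inside the margin. B3LYP-D3(BJ)/def2-SVP puts this step's electronic barrier too low: on the same geometries ωB97M-V/def2-TZVP gives 78.5 kcal/mol.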